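The step as drawn is `c1csc([C:6]#[N+:9][O-:5])c1.C[C:1](Cl)=[CH2:8]>>C[C@@:1]1(Cl)[C:6](c2cccs2)=[N:9][O:5][CH2:8]1`. On the left partner, C6 carries a thiophene ring, attached through the ring carbon next to sulfur, and is triple-bonded to N9. N9 bears the formal positive charge and is joined to O5, which bears the formal negative charge. On the right partner, C1 carries a methyl group and a chlorine atom and is double-bonded to C8, a methylene end with two hydrogens.

As drawn, from left to right, this step is a 1,3-dipolar cycloaddition of a nitrile oxide to an alkene.

Two bonds form: C6-C1 joins the carbon bearing the thiophene ring to the carbon bearing chlorine, and O5-C8 joins the oxygen to the methylene end. C1-C8 drops to a single bond. C6-N9 is drawn triple on the left and double on the right. The product as drawn holds a five-membered ring of three carbons, one nitrogen and one oxygen. In that ring C1 has four different neighbours, namely the methyl group, the chlorine atom, C6 and C8, and the drawing fixes one configuration there. The formal charges on N9 and O5 are gone on the right side, and the thiophene ring and the chlorine atom keep their places on C6 and C1.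

Two conventions apply to what comes next. The level is B3LYP-D3(BJ)/def2-SVP in the gas phase, the energies are given in electronic energy and a barrier is counted from the complex of the two partners, unless something else is named. Further, bond orders are Wiberg bond orders in the IAO basis.

Where does the transition state lie? 36% of the stretch of the path in which the bonds change lies before the transition state. The atoms to look at there are C6, C1, O5 and C8: the point at 36% of the stretch of the path in which the bonds change has an electronic energy at B3LYP-D3(BJ)/def2-SVP in the gas phase of 19.2 kcal/mol above the complex of the two partners, with 2.21 Å for C6-C1 (bond order 0.30), 2.19 Å for O5-C8 (0.28). Judged by how far the bond changes have come at the transition state, 30% on average (under 40% early, over 60% late), the transition state is early; the per cent of the stretch says where it lies on the way, which is another measure.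

How high is the transition state? The calculation gives a barrier of 19.2 kcal/mol in electronic energy above the complex of the two partners at B3LYP-D3(BJ)/def2-SVP in the gas phase. Beside it stands a barrier of 21.7 kcal/mol in electronic energy above the complex of the two partners at ωB97M-V/def2-TZVP//B3LYP-D3(BJ)/def2-SVP in the gas phase. The path runs in one stage.

What has become of C6-C1 and O5-C8 beyond the transition state? The point at 96% of the stretch of the path in which the bonds change has an electronic energy at B3LYP-D3(BJ)/def2-SVP in the gas phase of 21.4 kcal/mol below the complex of the two partners, with 1.60 Å for C6-C1 (bond order 0.93), 1.61 Å for O5-C8 (0.86).

From the point at 96% of that stretch the energy has 12.1 kcal/mol yet to fall to the minimum at the product end of the path. The calculation gives a reaction energy of -33.5 kcal/mol in electronic energy between the minima at the two ends of the path at B3LYP-D3(BJ)/def2-SVP in the gas phase. B3LYP-D3(BJ)/def2-SVP puts this step's reaction energy too high: on the same geometries ωB97M-V/def2-TZVP gives -41.9 kcal/mol.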